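I start with what is drawn. The imine `[H]/[N:7]=[CH:1]\C` has C1 doubly bonded to N7. C1 carries a methyl group and a hydrogen. N7 carries only a hydrogen. The other molecule, `O=[CH:2][NH:9]O`, has the formyl carbon C2 bonded to N9. C2 also holds the carbonyl oxygen and a hydrogen. N9 holds a hydroxyl group and a hydrogen.

Now the product, `C[C@@H:1]([NH:7][CH:2]=O)[NH:9]O`. C1 is bonded to both nitrogens there. The formyl group sits on N7. I commit to the bond list. C1-N9 forms. N7-C2 forms. N9-C2 breaks. C1-N7 drops to a single bond. The hydroxyl group stays on N9 and the methyl group stays on C1.

At the saddle point the reacting atoms C1, N7, C2 and N9 form a ring of four atoms. The formyl group passes from one nitrogen to the other while the imine carbon takes up N9.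

How high is the barrier? And how much does that number move when the level is changed? I fix the convention before any energy: the level is B3LYP-D3(BJ)/def2-SVP in the gas phase and the energies are given in electronic energy, unless something else is named; a barrier is counted from the separated molecules.

I take the levels one after another, and on the geometries optimised at B3LYP-D3(BJ)/def2-SVP, the saddle point's and those of the minima on both sides, the barrier in electronic energy above the separated molecules in the gas phase comes to 27.9 kcal/mol at B3LYP-D3(BJ)/def2-SVP, 33.0 kcal/mol at B3LYP/def2-SVP, 32.4 kcal/mol at M06-2X/def2-TZVP and 31.7 kcal/mol at ωB97M-V/def2-TZVP.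

Next come the shifts against the geometry's own level, in the same order. With the same basis set, going from B3LYP-D3(BJ)/def2-SVP to B3LYP/def2-SVP//B3LYP-D3(BJ)/def2-SVP, in electronic energy in the gas phase, raises the barrier, counted from the separated molecules, by 5.0 kcal/mol. For the next level in the row, going from B3LYP-D3(BJ)/def2-SVP to M06-2X/def2-TZVP//B3LYP-D3(BJ)/def2-SVP, in electronic energy in the gas phase, raises the barrier, counted from the separated molecules, by 4.5 kcal/mol. For the remaining one, going from B3LYP-D3(BJ)/def2-SVP to ωB97M-V/def2-TZVP//B3LYP-D3(BJ)/def2-SVP, in electronic energy in the gas phase, raises the barrier, counted from the separated molecules, by 3.8 kcal/mol.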